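The tert-butyl member: `CC(C)(C)[C:2]1=[CH:9][CH:1]=[CH:5][C:8](C)(C)[S:7]1>>CC(C)(C)[C:2](/[CH:9]=[CH:1]\[CH:5]=[C:8](C)C)=[S:7]`

The ethoxy member: `CCO[C:2]1=[CH:9][CH:1]=[CH:5][C:8](C)(C)[S:7]1>>CCO[C:2](/[CH:9]=[CH:1]\[CH:5]=[C:8](C)C)=[S:7]`

Taken from left to right as drawn, each of the two reactions is a six-electron ring opening of a 2H-thiopyran, in which the bond from sulfur to the saturated ring carbon breaks, to an open-chain thiocarbonyl compound with a cis middle double bond.

The single change between the two structures is the group on C2: the tert-butyl member has a tert-butyl group there, and the ethoxy member has an ethoxy group, attached to C2 through its oxygen. The atom labels are the same in both, so one account of the bonds does for the pair. Left-hand side: a closed six-membered ring, running S7, C2, C9, C1, C5, C8 and back to S7, with C8 as the saturated ring carbon carrying two methyl groups. Right-hand side: an open chain, with S7 at one end and the C8 carbon at the other. Bond by bond now. S7-C8 breaks. S7-C2 rises to a double bond. C1-C9 rises to a double bond. C8-C5 rises to a double bond. C5-C1 drops to a single bond. C9-C2 drops to a single bond. Where the group sits: directly on C2 on both sides, so it is attached to an atom whose bonds change, and that atom is the direct neighbour of S7, which loses its link to C8.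

The four numbers rest on the structures optimised at B3LYP-D3(BJ)/def2-SVP; lower means more negative or less positive, and a lower member is named only where the two differ by more than 1.0 kcal/mol; both reaction energies are defined alike: the difference between the reactant and the product, each at its lowest located minimum, with the left-hand side subtracted; neither the kind of energy nor the medium changes: each number is an electronic reaction energy in the gas phase. At B3LYP/def2-SVP, 9.9 kcal/mol is computed as the reaction energy of the tert-butyl member, -5.0 kcal/mol as that of the ethoxy member, so that the ethoxy member lies 14.9 kcal/mol lower. The tert-butyl member has a reaction energy of 14.1 kcal/mol at B3LYP-D3(BJ)/def2-SVP, the ethoxy member one of -1.3 kcal/mol, so that the ethoxy member lies 15.4 kcal/mol lower. The difference, the ethoxy member's reaction energy less the tert-butyl member's, is what a formal exchange would cost or give: the ethoxy member's reaction forwards together with the tert-butyl member's backwards. From B3LYP/def2-SVP to B3LYP-D3(BJ)/def2-SVP, +4.2 kcal/mol is the shift of the tert-butyl member's reaction energy and +3.7 kcal/mol that of the ethoxy member's: the difference goes from -14.9 kcal/mol to -15.4 kcal/mol, a change of 0.5 kcal/mol. Within the class (263 counted pairs from 242 reactions), 0.3 kcal/mol is the median size of a difference's change, 3.0 kcal/mol that of a reaction energy's shift; in eight pairs out of ten the change is 1.5 kcal/mol or less; of 220 pairs with a lower member at B3LYP/def2-SVP, that member is still the lower at B3LYP-D3(BJ)/def2-SVP in 215, the other one in none, and the call is too close in 5; the pairs counted for the class include this pair. If a pair is a new one of this class, estimate the difference at B3LYP-D3(BJ)/def2-SVP by the one at B3LYP/def2-SVP; eight times out of ten the two lie within 1.5 kcal/mol; the lower member stays the lower in 215 of 220 pairs that can be ranked; one reaction energy alone shifts by 3.0 kcal/mol in the median, at least double the 0.3 kcal/mol of a difference; agreement between the two settings is counted; the accuracy of either level is a separate matter. For this pair the rule is off by 0.5 kcal/mol, a miss within the 1.5 kcal/mol that covers eight pairs in ten; the ethoxy member stays the lower member, at B3LYP/def2-SVP and at B3LYP-D3(BJ)/def2-SVP.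

How often such an estimate holds was counted on some computed cases of the class; for further cases it may hold less often.

With the geometries unchanged, a better level, ωB97M-V/def2-TZVP, gives reaction energies of +20.8 kcal/mol for the tert-butyl member and +5.5 kcal/mol for the ethoxy member. In electronic energy the step for the ethoxy member is therefore uphill, not downhill.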